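`C[C@@:2]1(c2ccccn2)[CH:4]=[CH:3][O:8]1`

The bonds that have to change are O8-C2, O8-C3, C4-C2 and C3-C4, in `C[C@@:2]1(c2ccccn2)[CH:4]=[CH:3][O:8]1>>C/[C:2](c1ccccn1)=[CH:4]/[CH:3]=[O:8]`. O8-C2 breaks, and the ring opens with it. O8-C3 rises to a double bond and C4-C2 rises to a double bond, while C3-C4 drops to a single bond. No bond forms between atoms that were apart in the reactant. The reactant holds a four-membered ring with one oxygen in it, and the product is an open chain that ends in an aldehyde. The methyl group and the pyridine ring stay on C2 throughout, and C2 goes from a stereocentre in the reactant to one end of a double bond in the product.

The step drawn here, read from left to right, is a four-electron ring opening of a 2H-oxete.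

Anyone planning around a barrier has three things to ask before trusting it. How high is the climb to the saddle point? From which point is that climb counted? How far does the figure move when the same structures go to another method, or into a continuum solvent?

For the count, energies are given in electronic energy at ωB97M-V/def2-TZVP//B3LYP-D3(BJ)/def2-SVP in the gas phase, unless something else is named, and a barrier is counted from the reactant at its lowest located minimum. For this ring, the calculation arrives at a barrier of 26.8 kcal/mol in electronic energy above the reactant at its lowest located minimum at ωB97M-V/def2-TZVP//B3LYP-D3(BJ)/def2-SVP in the gas phase.

A second starting point is the minimum that the path itself reaches at its reactant end. The step then has a barrier of 26.8 kcal/mol in electronic energy above the minimum at the reactant end of the path at ωB97M-V/def2-TZVP//B3LYP-D3(BJ)/def2-SVP in the gas phase.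

Next comes the choice of method, with the structures left alone. With the saddle point and the minima on both sides kept as optimised at B3LYP-D3(BJ)/def2-SVP, the barrier in electronic energy above the reactant at its lowest located minimum in the gas phase comes to 21.9 kcal/mol at B3LYP-D3(BJ)/def2-SVP, 21.8 kcal/mol at B3LYP/6-31G(d), 26.1 kcal/mol at PBE0-D3(BJ)/def2-SVP, 26.4 kcal/mol at ωB97X-D/def2-TZVP and 26.8 kcal/mol at ωB97M-V/def2-TZVP.

Each result can now be set beside the one from the method that made the geometries. First on my list, going from B3LYP-D3(BJ)/def2-SVP to B3LYP/6-31G(d)//B3LYP-D3(BJ)/def2-SVP, in electronic energy in the gas phase, moves the barrier, counted from the reactant at its lowest located minimum, by 0.1 kcal/mol, which counts as about the same. Second on my list, going from B3LYP-D3(BJ)/def2-SVP to PBE0-D3(BJ)/def2-SVP//B3LYP-D3(BJ)/def2-SVP, in electronic energy in the gas phase, raises the barrier, counted from the reactant at its lowest located minimum, by 4.2 kcal/mol. Third, going from B3LYP-D3(BJ)/def2-SVP to ωB97X-D/def2-TZVP//B3LYP-D3(BJ)/def2-SVP, in electronic energy in the gas phase, raises the barrier, counted from the reactant at its lowest located minimum, by 4.5 kcal/mol.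

Last comes the surrounding medium, with two continuum descriptions for each of two solvents. Here is the first solvent. Going from the gas phase to a conductor-like polarizable continuum model of acetonitrile at B3LYP-D3(BJ)/def2-SVP, in electronic energy, lowers the barrier, counted from the reactant at its lowest located minimum, by 2.3 kcal/mol. Its second description goes the same route: going from the gas phase to the SMD (solvation model based on density) continuum model of acetonitrile at B3LYP-D3(BJ)/def2-SVP, in electronic energy, lowers the barrier, counted from the reactant at its lowest located minimum, by 2.0 kcal/mol. Now the other solvent. Going from the gas phase to a conductor-like polarizable continuum model of toluene at B3LYP-D3(BJ)/def2-SVP, in electronic energy, lowers the barrier, counted from the reactant at its lowest located minimum, by 1.2 kcal/mol. Its second description completes the set: going from the gas phase to the SMD (solvation model based on density) continuum model of toluene at B3LYP-D3(BJ)/def2-SVP, in electronic energy, moves the barrier, counted from the reactant at its lowest located minimum, by 0.9 kcal/mol, which counts as about the same.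

That leaves the question of where the step leads, which is the open-chain aldehyde drawn at the start.

The step ends on a reaction energy in electronic energy between the minima at the two ends of the path at B3LYP-D3(BJ)/def2-SVP in the gas phase that comes to -25.9 kcal/mol. It also shows a reaction energy in electronic energy between the minima at the two ends of the path at ωB97M-V/def2-TZVP//B3LYP-D3(BJ)/def2-SVP in the gas phase that comes to -19.9 kcal/mol.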